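Put yourself where the forecaster stood. You get the structures, the bonds that change, the level, the medium and the question, and you get no number from the calculation. Here is the reaction as drawn: `COC(=O)c1ccc([C@@H:2]([F:4])[CH2:9][SiH3:1])cc1>>COC(=O)c1ccc([CH:2]=[CH2:9])cc1.[F:4][SiH3:1]`. As drawn, from left to right, this step is a four-centre beta-elimination of a 2-substituted ethylsilane.

What can you read off the drawing? C2 carries F4 and the ring with its para ester group. C9 sits next door and carries Si1, and Si1 bears three hydrogens. Si1-F4 forms, Si1-C9 breaks, C2-F4 breaks, and C9-C2 rises to a double bond.

So how hard should this be? The forecaster reasoned that a four-membered cyclic transition state should cost energy, with no external fluoride to help. It reasoned that the ring on C2 would ease the partial positive charge there as the carbon-fluorine bond lengthened. It thought that the para ester group would cancel part of that help by pulling electron density from the ring. The forecaster concluded that the barrier would stay up for that reason.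

And what should the transition state look like? The forecaster expected the polar C2-F4 bond to be stretched a good deal. Si1-C9 was expected to stretch by a smaller fraction, because silicon would already be forming its new bond to fluorine. The forecaster judged that both breaking bonds would be partway along and that the new silicon-fluorine contact would be only partly formed. It concluded that the transition state would be central.

Now let us turn to the calculation. One convention comes before any energy: barriers are counted from the minimum at the reactant end of the path; unless something else is named they are given in electronic energy, in the gas phase, at ωB97M-V/def2-TZVP//B3LYP-D3(BJ)/def2-SVP. How high is the climb, then? The calculation gives a 30.3 kcal/mol barrier in electronic energy above the minimum at the reactant end of the path at ωB97M-V/def2-TZVP//B3LYP-D3(BJ)/def2-SVP in the gas phase. The blind forecast of 38.0 kcal/mol for the barrier in electronic energy above the minimum at the reactant end of the path at ωB97M-V/def2-TZVP//B3LYP-D3(BJ)/def2-SVP in the gas phase was 7.7 kcal/mol too high. The step as a whole comes with a reaction energy in electronic energy between the minima at the two ends of the path at ωB97M-V/def2-TZVP//B3LYP-D3(BJ)/def2-SVP in the gas phase that comes to -18.4 kcal/mol.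

Next, look at the geometry. The optimised reactant has an Si1-C9 distance of 1.90 Å at the reactant end of the path and a C2-F4 distance of 1.39 Å. Trace Si1-C9 along the path and you reach an Si1-C9 distance of 2.07 Å at the transition state. The forecast of 2.25 Å for Si1-C9 was 0.18 Å too long. Do the same for the carbon-fluorine bond and you arrive at a C2-F4 distance of 1.93 Å. The forecast of 1.95 Å for C2-F4 was 0.02 Å too long, which counts as a hit. The new bond to fluorine shows an Si1-F4 distance of 1.88 Å, and the path ends with an Si1-F4 distance of 1.64 Å at the product end of the path.

Lengths are one measure, and electrons give you another. The charges are IAO charges and the bond orders are of Wiberg's kind, in the IAO basis, at B3LYP-D3(BJ)/def2-SVP. Take fluorine: F4 starts with a charge of -0.33 e on F4 at the reactant end of the path and reaches a charge of -0.51 e on F4 at the transition state. Silicon goes from a charge of 0.62 e on Si1 at the reactant end of the path to a charge of 0.78 e on Si1 at the transition state. Now the bonds themselves: you find a bond order of 0.59 for Si1-C9 and a bond order of 0.30 for C2-F4. The new link to fluorine has a bond order of 0.34 for Si1-F4, and the carbon-carbon link has a bond order of 1.27 for C9-C2.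

How far has each bond come? Si1-C9 has covered 36% of the way to its product bond order, and C2-F4 has covered 66% of the way to its product bond order. For the new bond, Si1-F4 has covered 48% of the way to its product bond order. Across the reacting bonds, the calculation has a synchronicity of 0.84 at the transition state. Where on the path does that put the saddle point? The three forming and breaking bonds have made 50% of their change in bond order on average at the transition state, and the blind forecast that the transition state would be central holds: the saddle point is central.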